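`c1n(-c2cc[c:5]([cH:2]c2OC)[C:4]([N:3]2[CH2:1]C[C@H](Oc3c(C(F)(F)F)cccc3)[CH2:7]2)=[O:6])cnc1C`

The part that moves is the link between the carbonyl carbon C4 and the ring nitrogen N3 in `c1n(-c2cc[c:5]([cH:2]c2OC)[C:4]([N:3]2[CH2:1]C[C@H](Oc3c(C(F)(F)F)cccc3)[CH2:7]2)=[O:6])cnc1C`. The motion is a turn about the carbon-nitrogen bond of a tertiary amide. The carbonyl ties a benzene ring, which carries a methoxy group and a methylimidazole, to a five-membered ring amine, and one ring carbon of that amine bears an aryl ether with a trifluoromethyl group. The side of O6 is held by C1 in the starting form and by C7 in the final form. The source of both energies and geometries is OrbMol v2, a neural network potential.

The forecaster reasoned that turning this bond breaks the donation of the nitrogen's electrons into the carbonyl, and took the barrier to be mostly the cost of losing that donation, with the nitrogen puckering at the saddle. The aryl ring on C4 was seen as competing with the nitrogen for the carbonyl, and the crowding between that ring and the nitrogen's substituents as partly relieved at the saddle; both were thought to lower the barrier, though only moderately for a ring already turned out of line. The five-membered ring, with its carbons tied back, was thought to make the nitrogen a good donor and raise the barrier a little. The methoxy group meta to the carbonyl and the imidazole para to it were given only weak electronic roles, and the lack of any surroundings to support the polar form was counted as taking a little off the barrier. The forecaster judged that the end forms would differ by very little, with the aryl ether on the carbon past C7 and far from the amide, and allowed a faint electrostatic preference for the start. Last, the axis was expected to stretch at the saddle as its double-bond character disappeared.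

Here is what the calculation gave. The potential stands in for ωB97M-V with def2-TZVPD. C4-N3 moves from 1.37 Å through 1.44 Å at the top of the barrier to 1.37 Å. For the axis at the saddle point the guess, 1.44 Å, equals what was computed. The torsion O6-C4-N3-C1 is about -15° in the starting form, 58° at the top of the barrier and about 155° in the final form. In the starting form the torsion O6-C4-N3-C7 is about -165°, at the top of the barrier -61°, in the final form about 10°. At the top of the barrier C1 and C7 straddle the carbonyl plane and lean toward O6. The total of the bond angles around N3 reads about 330° at the top of the barrier, against 353° in the starting form and 352° in the final form. Just one of the two paths over the top was followed. At the top of the barrier C4-O6 reads 1.21 Å; it is 1.22 Å in the starting form and 1.22 Å in the final form. C4-C5 is 1.49 Å at the top of the barrier, against 1.50 Å in the starting form and 1.50 Å in the final form. C5-C4 turns as well on the way. The twist about C5-C4 (zero when flat) moves from about 45° through about 0° at the top of the barrier to about 45°.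

Now the energies. The zero is the starting minimum, with gas-phase electronic energy. The turn passes through a saddle point 16.5 kcal/mol above the start. The path was followed from one initial conformer. On the barrier the forecaster said 14.0 kcal/mol, which is 2.5 kcal/mol too low. Counted from the start, the final form is 1.5 kcal/mol higher, which leaves a return barrier of 15.0 kcal/mol. On end minus start the forecaster gave 0.2 kcal/mol, which is 1.3 kcal/mol too low.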